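Look at the groups on the reacting atoms as they are drawn: `CC[C:6]1=[CH:2][C@H:4](C)[O:7][C:3](=O)[CH2:8]1>>CC[C:6](/[CH:2]=[CH:4]/C)=[CH2:8].O=[C:3]=[O:7]`. As drawn, from left to right, this step is a retro-hetero-Diels-Alder loss of carbon dioxide from a 3,6-dihydro-2-pyranone to a diene. The ring on the left has six atoms, five carbons and one oxygen. What sits on C6? An ethyl group, and C6 also carries the ring double bond to C2, which bears one hydrogen. Go on round the ring and you reach C4, which holds a methyl group and one hydrogen. It is the one stereocentre of the molecule, and it is bonded to the ring oxygen O7. O7 is bonded in turn to C3, the carbonyl carbon, so O7 and C3 are the two ring members of the ester group. And C8? It is a methylene group with two hydrogens, bonded to C3 on one side and to C6 on the other.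

Which bonds are lost? Two single bonds of the ring: C8-C3 breaks and C4-O7 breaks. The remaining changes are changes of order between atoms that are already bonded. What is new in the products? C8-C6 rises to a double bond, so C8 is a methylene end on C6, and the ethyl group stays on C6. C2-C4 rises to a double bond, with the methyl group on C4 trans to C6 as drawn, and C6-C2 drops to a single bond between the two double bonds. O7-C3 rises to a double bond, and C3 leaves with O7 and the carbonyl oxygen as carbon dioxide.

Electronic energies in the gas phase, barriers from the reactant at its lowest located minimum; both levels on geometries from B3LYP-D3(BJ)/def2-SVP. This step's barrier reads 33.2 kcal/mol at B3LYP-D3(BJ)/def2-SVP and 30.2 kcal/mol at B3LYP-D3(BJ)/def2-TZVP, a move by -3.0 kcal/mol. In its class, 476 steps computed alike, the same change comes to -2.9 kcal/mol in the median and to between -3.5 kcal/mol and -2.3 kcal/mol in eight of ten: this step lies inside that span. The barrier at B3LYP-D3(BJ)/def2-SVP with the class's median added came within 0.6 kcal/mol of the barrier at B3LYP-D3(BJ)/def2-TZVP in eight of ten or more of these steps: allow for as much on a next step of the class. On this step itself 33.2 kcal/mol with the median added gives 30.3 kcal/mol, 0.1 kcal/mol from the 30.2 kcal/mol at B3LYP-D3(BJ)/def2-TZVP: within that allowance.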